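Which bonds have to be made and broken here, and between which atoms? You read them off the reaction as drawn: `CC(C)[C:6]([C-:2](C#N)[N+:9](C)=[CH2:4])=[O:5]>>CC(C)[C:6]1=[C:2](C#N)[N:9](C)[CH2:4][O:5]1`. The step drawn here, read from left to right, is a ring closure of an acyl azomethine ylide to a 4-oxazoline.

What do you have on the left? An open-chain molecule with a formal plus charge on N9 and a formal minus charge on C2. What sits at the reacting atoms? C4 is a methylene end with two hydrogens, double-bonded to N9, and N9 carries a methyl group. C2 bears the cyano group. O5 is the oxygen of a carbonyl group, and its carbon, C6, carries an isopropyl group.

And on the right? A single five-membered ring made of O5, C6, C2, N9 and C4, with no formal charge on any atom.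

Which bond is new? C4-O5 forms, joining the methylene end to the carbonyl oxygen and closing the ring. Which bond is gone? As drawn, no pair of bonded atoms comes apart; you look at the bond orders instead. N9-C4 drops to a single bond. C6-O5 drops to a single bond as well. C2-C6 rises to a double bond, and that double bond lies inside the ring.

In this class one molecule becomes another; for both reaction energies the reactant side's energy is taken off the product side's: a difference between the reactant and the product, each at its lowest located minimum; the level is B3LYP-D3(BJ)/def2-SVP in the gas phase, for geometries and harmonic frequencies too; 298.15 K, every species an ideal gas at 1 atm; the entropy term means minus the temperature times the entropy of the product side less that of the reactant side, so lost entropy shows as a plus. The correction of this step is +1.7 kcal/mol: its reaction energy is -2.2 kcal/mol in electronic energy and -0.5 kcal/mol in free energy. The number of molecules stays the same, so translation and nearly all rotation carry over: the entropy term alone comes to +0.9 kcal/mol; the rest of the correction, +0.8 kcal/mol, is zero-point energy and thermal enthalpy. Over 17,607 computed steps of every class in which one molecule becomes another (up to 26 non-hydrogen atoms), the corrections have +0.1 kcal/mol as their median, and four in five of them lie from -1.6 kcal/mol to +3.1 kcal/mol; where no class is known, the rule by the count of molecules adds nothing to the electronic reaction energy; keep a margin of 3.0 kcal/mol. In this class by itself 55 steps are counted: a median correction of +1.3 kcal/mol, with four in five from +0.8 kcal/mol to +1.8 kcal/mol; the step told here stands inside that range. To estimate the reaction energy in free energy of a further step of this class, add 1.3 kcal/mol to its electronic reaction energy and allow a margin of 0.5 kcal/mol, and at least four in five of the counted corrections lie that near the median; what the margin covers is the correction's spread, not the error of a reaction energy. This step by the count of molecules: -2.2 kcal/mol unchanged, against -0.5 kcal/mol from the calculation, a gap of 1.7 kcal/mol, inside the count's margin of 3.0 kcal/mol. With the class's median instead, -2.2 kcal/mol plus 1.3 kcal/mol makes -0.9 kcal/mol, 0.4 kcal/mol away from the computed -0.5 kcal/mol, inside the class's margin of 0.5 kcal/mol; the nearer estimate is the class's.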